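`C[C:7](C)=[S+:1][O-:8].O=C/[CH:2]=[CH:3]/C(F)(F)F`

Both reactions start from `C[C:7](C)=[S+:1][O-:8]`, whose carbon C7 bears two methyl groups and is double-bonded to S1, which in turn carries O8. The second partner in each case is an alkene with an aldehyde group on C2. C7-C3 and O8-C2 form, C7-S1 and C3-C2 drop to single bonds, and C7, S1, O8, C2 and C3 close a ring of five atoms. The one change sits directly on C3, an atom that takes on a new bond: `O=C/[CH:2]=[CH:3]/C(F)(F)F` carries a trifluoromethyl group there and `CO/C=C/C=O` a methoxy group.

From these structures, C7 was expected to be the nucleophilic end and the alkene the electrophile, with attack at C3. A methoxy group on C3 should push electron density onto the carbon under attack and weaken that polar match. A trifluoromethyl group should do the opposite, making C3 more electrophilic and strengthening the charge transfer from C7. Some repulsion was expected between the two methyl groups on C7 and the trifluoromethyl group. The forecaster judged that this repulsion would eat into the electronic gain and that the trifluoromethyl member would still have the lower barrier.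

Energies are given in electronic energy at ωB97M-V/def2-TZVP//B3LYP-D3(BJ)/def2-SVP in the gas phase, unless something else is named, and a barrier is counted from the separated molecules. Each member's transition state is the endo one; the exo paths are not compared here. On the direction of the effect, the blind forecast that the trifluoromethyl member would have the lower barrier holds: the barrier in electronic energy above the separated molecules at ωB97M-V/def2-TZVP//B3LYP-D3(BJ)/def2-SVP in the gas phase for the trifluoromethyl member, 22.3 kcal/mol, is lower than that for the methoxy member, 33.9 kcal/mol. The blind forecast of 3.0 kcal/mol for the gap by which the trifluoromethyl member would lie below the other, both barriers taken in electronic energy above the separated molecules at ωB97M-V/def2-TZVP//B3LYP-D3(BJ)/def2-SVP in the gas phase, came out 8.6 kcal/mol too small. In the calculation, the barrier in electronic energy above the separated molecules at ωB97M-V/def2-TZVP//B3LYP-D3(BJ)/def2-SVP in the gas phase of the methoxy member lies 11.6 kcal/mol above that of the trifluoromethyl member.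

The varied group stands on C3. The bond to ask about next is C7-C3. Bond orders are Wiberg bond orders in the IAO basis, at B3LYP-D3(BJ)/def2-SVP. Measured as a distance, C7-C3 at the transition state of the trifluoromethyl member, 2.28 Å, is longer than that bond at the transition state of the methoxy member, 2.14 Å. Measured by bond order, the share of its change in bond order that C7-C3 has made at the transition state of the trifluoromethyl member, 39%, is smaller than that at the transition state of the methoxy member, 46%. The other new bond is O8-C2, at the opposite end of the alkene. Here the two members are about the same in the O8-C2 distance and the share of its change in bond order that O8-C2 has made, all at the transition state. Within the trifluoromethyl member, C7-C3 and O8-C2 are about equally far along at the transition state of the trifluoromethyl member. On the product side, the reaction energy in electronic energy between the separate, relaxed molecules of the two sides at ωB97M-V/def2-TZVP//B3LYP-D3(BJ)/def2-SVP in the gas phase for the methoxy member, -21.8 kcal/mol, is higher than that for the trifluoromethyl member, -31.4 kcal/mol.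

Does the C7-C3 distance at the transition state go along with the barrier here?

In this pair the lower barrier in electronic energy above the separated molecules at ωB97M-V/def2-TZVP//B3LYP-D3(BJ)/def2-SVP in the gas phase goes with the longer C7-C3 distance at the transition state.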